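Bonds to make in `C/[N+:3]([CH2-:6])=[CH:1]/[C:9](C)=[O:5].C[C:4]#[C:10]CO>>C[N:3]1[CH2:6][C:10](CO)=[C:4](C)[C@H:1]1[C:9](C)=[O:5]` are C1-C4 and C6-C10. As drawn, from left to right, this step is a 1,3-dipolar cycloaddition of an azomethine ylide to an alkyne. In the azomethine ylide `[CH2-:6]/[N+:3](C)=[CH:1]\[C:9](C)=[O:5]`, N3 carries a methyl group and the formal positive charge, and it is double-bonded to C1. That carbon bears one hydrogen and an acetyl group, whose carbonyl carbon is C9 and whose oxygen is O5. C6 is a methylene end on N3 with the formal negative charge. The alkyne `C[C:4]#[C:10]CO` has two different ends: C4 bears a methyl group and C10 a hydroxymethyl group. The drawing breaks no bond outright, but two multiple bonds each give up one bond: the double bond between C1 and N3 becomes a single bond, and C4-C10, a triple bond in the alkyne, becomes a double bond. The product `C[C:9](=[O:5])[C@@H:1]1[C:4](C)=[C:10](CO)[CH2:6][N:3]1C` has a new five-membered ring of N3, C1, C4, C10 and C6 and carries no formal charges, and C1 is now a stereocentre bearing hydrogen, the acetyl group, N3 and C4. Electronic energies in the gas phase, barriers from the separated molecules; both levels on geometries from B3LYP-D3(BJ)/def2-SVP. This step's barrier is 2.2 kcal/mol at B3LYP-D3(BJ)/def2-SVP and 6.7 kcal/mol at ωB97M-V/def2-TZVP: it moves by +4.5 kcal/mol. The moves of 209 steps computed alike in its class have the median +2.8 kcal/mol; the middle eight tenths reach from +1.9 kcal/mol to +3.7 kcal/mol: this step lies over the upper end of that span. Take what B3LYP-D3(BJ)/def2-SVP gives for the barrier of a next step computed alike, add the class's median, and the result estimates the ωB97M-V/def2-TZVP barrier within an allowance of 0.9 kcal/mol: no fewer than eight of ten counted steps lay within the allowance. The bare distance between this step's two barriers is 4.5 kcal/mol; the class's median added gives a sum of 5.0 kcal/mol, 1.7 kcal/mol away: outside the allowance. This step is one of the 209 steps counted.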